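I start with the drawing. The step is `CC(C)O[C:7](=[CH2:2])[CH2:3][Se@:6](C)=[O:4]>>CC(C)O[C:7]([CH2:2][O:4][Se:6]C)=[CH2:3]`. I take the left side. C7 carries the isopropoxy group through its oxygen. C7 also has a double bond to C2, a methylene end with nothing else on it. Its third neighbour is C3, a second methylene. C3 is joined to Se6. Se6 has three groups: C3, a methyl group and O4, drawn with a double bond.

The right side next. O4 now sits on C2 and stays on Se6. Se6 has two groups left, O4 and the methyl group. The isopropoxy group stays on C7. The double bond runs from C7 to C3, and C3 is now a methylene end.

I write down the changes. C2-O4 forms. C3-Se6 breaks. C7-C3 rises to a double bond. C2-C7 drops to a single bond. Se6-O4 drops to a single bond. The atoms C2, C7, C3, Se6 and O4 take part, and at the transition state they form a ring of five atoms. As drawn, from left to right, this step is a [2,3]-sigmatropic rearrangement of an allylic sulfoxide or selenoxide (the Mislow-Evans type).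

That gives me the map of the bonds. The drawing leaves the energy and the place of the transition state open. I fix my terms now. Here the level is B3LYP-D3(BJ)/def2-SVP in the gas phase, energies are told in electronic energy and a barrier is measured from the minimum at the reactant end of the path, save where something else is named. By bond order is meant the Wiberg bond order in the IAO basis.

I pick C2-O4 and C3-Se6 and follow them along the path. O4 is the atom to watch on one side, C3 on the other. The point at 3% of the stretch of the path in which the bonds change has an electronic energy at B3LYP-D3(BJ)/def2-SVP in the gas phase of 3.4 kcal/mol above the minimum at the reactant end of the path, with 2.74 Å for C2-O4 (bond order 0.05), 2.13 Å for C3-Se6 (0.72).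

Where does the transition state lie? The transition state is reached at 55% of the stretch of the path in which the bonds change. Is it early, central or late? At the transition state the two forming and breaking bonds stand, on average, at 46% of their change in bond order; under 40% counts as early and over 60% as late, so it is central; the per cent of the stretch measures something else, the place on the way.

Now I have the place. How high is it? In the calculation the climb comes out as a barrier of 12.3 kcal/mol at B3LYP-D3(BJ)/def2-SVP in the gas phase, in electronic energy, above the minimum at the reactant end of the path. Beside that number stands a barrier of 22.5 kcal/mol at ωB97M-V/def2-TZVP//B3LYP-D3(BJ)/def2-SVP in the gas phase, in electronic energy, above the minimum at the reactant end of the path.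

I go back to C2-O4 and C3-Se6 at the top. The point at 55% of the stretch of the path in which the bonds change has an electronic energy at B3LYP-D3(BJ)/def2-SVP in the gas phase of 12.3 kcal/mol above the minimum at the reactant end of the path, with 2.11 Å for C2-O4 (bond order 0.34), 2.60 Å for C3-Se6 (0.34). The point at 55% of that stretch is not the path's end: its energy stands 28.0 kcal/mol above the minimum at the product end of the path. The calculation gives a -15.7 kcal/mol reaction energy at B3LYP-D3(BJ)/def2-SVP in the gas phase, in electronic energy, between the minima at the two ends of the path.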